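Look at the ring before anything else. The reactant `[n:8]1[c:7]([NH2:5])[o:3][cH:6][cH:4]1` is a five-membered ring in which C7 sits between the ring oxygen O3 and the ring nitrogen N8, and C7 carries the amino nitrogen N5. The other two ring atoms, C4 and C6, each bear one hydrogen; C4 is joined to N8 and C6 to O3. The products are `[CH:4]#[CH:6]` and `[N:8](=[C:7]=[O:3])[NH2:5]`.

What has to happen to the bonds? C6-O3 breaks and N8-C4 breaks, so the two carbons leave as a two-carbon fragment, and C4-C6 ends as a triple bond in the drawn product. The amino group changes its seat: N5-C7 breaks and N5-N8 forms. The reacting atoms make up a ring of six in the transition state.

Now close your notes and think as someone who has only these drawings. The forecaster reasoned that the amino group would stay on C7 as long as the ring is whole. It thought that only a stretched N8-C4 bond would leave N8 short of electrons, so that the shift of N5 onto N8 should become worthwhile at that point. It therefore expected N8-C4 to change before N5-N8. The forecaster pictured a path in two stages through one saddle, with the fragmentation expected to come first and the migration second. The forecaster argued that tearing such a ring apart should cost a great deal of energy, and it expected three bonds lost against one new bond to place the transition state late.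

Let us walk the path. Two conventions before we start. On the energies: unless something else is named, an energy here is an electronic energy at B3LYP-D3(BJ)/def2-SVP in the gas phase, and a barrier is counted from the minimum at the reactant end of the path. On the bonds: the bond orders are of Wiberg's kind, in the IAO basis.

Where do the atoms stand in the middle of the stretch? Look at the two ring bonds to C4 and C6, and then at the amino nitrogen: 51% into the stretch of the path in which the bonds change, the electronic energy at B3LYP-D3(BJ)/def2-SVP in the gas phase stands at 113.9 kcal/mol above the minimum at the reactant end of the path; N5-N8 is 2.13 Å long (bond order 0.23), N5-C7 is 1.49 Å long (0.87), C6-O3 is 2.75 Å long (0.06), N8-C4 is 1.76 Å long (0.60).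

Which of the two ring bonds goes ahead of the other? The calculation finds that along the path N8-C4 lags behind C6-O3. And the amino group's old bond? Here along the path N5-C7 lags behind N8-C4.

Where is the top? The calculation places it just beyond the point you have seen: the transition state comes at 59% of the stretch of the path in which the bonds change. For the height, the calculation gives a barrier of 118.0 kcal/mol in electronic energy above the minimum at the reactant end of the path at B3LYP-D3(BJ)/def2-SVP in the gas phase. On the same geometries, the second level gives a barrier of 118.5 kcal/mol in electronic energy above the minimum at the reactant end of the path at ωB97M-V/def2-TZVP//B3LYP-D3(BJ)/def2-SVP in the gas phase.

What remains to be looked at beyond the top? Keep your eye on N5 and its two partners, C7 and N8, and check where the two-carbon fragment has got to: 99% into the stretch of the path in which the bonds change, the electronic energy at B3LYP-D3(BJ)/def2-SVP in the gas phase stands at 94.5 kcal/mol above the minimum at the reactant end of the path; N5-N8 is 1.50 Å long (bond order 0.93), N5-C7 is 1.91 Å long (0.19), C6-O3 is 2.98 Å long (0.00), N8-C4 is 2.81 Å long (0.01).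

Now hold the expectations against all this, one at a time. On the height: the blind forecast of 92.0 kcal/mol for the barrier in electronic energy above the minimum at the reactant end of the path at B3LYP-D3(BJ)/def2-SVP in the gas phase came out 26.0 kcal/mol too low. On where the top lies: the blind forecast that the transition state would be late holds: judged by how far the bond changes have come, the transition state is late. On the sequence: the forecast that N8-C4 would change before N5-N8 along the path has the numbers leaning in its favour: they put N8-C4 ahead, though not by enough on every measure for a firm call. On the shape of the path: the forecast that the path would run in two stages does not hold: the path has a single stage.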